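The drawing to read is `O=[C:9]1[O:5][C@H:2]2C[C@@H:1]12>>C1[CH:2]=[CH:1]1.O=[C:9]=[O:5]`, and at the reacting atoms it shows a carbonyl carbon C9, a ring oxygen O5, and two ring carbons, C1 and C2, that each carry one hydrogen and share a methylene neighbour. In this step, as in every member of its class, a carbon-carbon bond breaks, a carbon-oxygen bond breaks, a carbon-carbon single bond becomes a double bond and a carbon-oxygen single bond becomes a double bond; the members are steps that start from one molecule, all from two public data sets and recomputed here. Of a structure only the changing bonds, and which of them have an atom in common, decide on membership; 9 non-hydrogen atoms is the largest member's size. The reactant is a small bicyclic ester whose two rings share the bond between C1 and C2. One ring has four atoms and holds the ester group: C9 carries the carbonyl oxygen and is bonded to O5 and to C1, while O5 is bonded to C2. The other ring has three atoms: C1, C2 and the methylene carbon. C1 therefore stands next to the carbonyl carbon, and C2 carries the ester oxygen. Both are drawn as stereocentres, and neither ring carries a substituent. In this one step, C9-C1 breaks and O5-C2 breaks, which opens the four-membered ring and gives two molecules. C2-C1 rises to a double bond, and C9-O5 rises to a double bond. What is new is cyclopropene, `[CH:1]1=[CH:2]C1`, a three-membered ring in which C1 and C2 each bear one hydrogen and share the double bond, and carbon dioxide, `O=[C:9]=[O:5]`, in which C9 bears two double bonds to oxygen. Barriers from the minimum at the reactant end of the path, in electronic energy, in the gas phase, on geometries optimised at B3LYP-D3(BJ)/def2-SVP. Between B3LYP/def2-SVP and B3LYP-D3(BJ)/def2-SVP this step's barrier moves by -0.5 kcal/mol: from 50.3 kcal/mol to 49.8 kcal/mol. In its class, 99 steps computed alike, the same change comes to -0.5 kcal/mol in the median and to between -0.8 kcal/mol and -0.2 kcal/mol in eight of ten: this step lies inside that span. To estimate the barrier at B3LYP-D3(BJ)/def2-SVP of a next step computed alike, take its barrier at B3LYP/def2-SVP, add the median of the class and keep 0.3 kcal/mol as allowance; eight of ten or more of the counted steps lay inside. If nothing is added, this step's barrier at B3LYP/def2-SVP is 0.5 kcal/mol off the one at B3LYP-D3(BJ)/def2-SVP; adding the median gives 49.8 kcal/mol and leaves 0.0 kcal/mol: within the allowance. This step is itself among the 99 steps counted.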